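The bonds to make and break, named by their atom labels, all sit in this drawing: `[CH:3]#[N+:1][O-:5].CC(C)(C)C(=O)[CH:9]=[CH2:6]>>CC(C)(C)C(=O)[C@H:9]1[O:5][N:1]=[CH:3][CH2:6]1`. Two bonds have to be made: C3-C6 forms and O5-C9 forms. No bond has to be broken outright. C3-N1 drops to a double bond, and C6-C9 drops to a single bond. N1-O5 is drawn single on both sides.

Now the two partners on the left. One is the three-atom unit C3, N1, O5: C3 bears one hydrogen, N1 bears a formal plus charge and O5 a formal minus charge. The other is an alkene with a ketone on it: C6 is the methylene end, and C9 carries one hydrogen and the carbonyl carbon, which in turn carries a tert-butyl group.

Which end goes to which? The drawing answers that. The carbon end of the three-atom unit, C3, takes the methylene end, C6, and the oxygen end, O5, takes C9, the carbon that carries the ketone. Walk round the product: C9, O5, N1, C3, C6 and back to C9, a ring of five atoms. Both formal charges are gone there. No hydrogen moves: C3 has one on both sides, C9 has one and C6 has two. The carbon-oxygen double bond of the ketone and the tert-butyl group are the same on both sides. C9 now bears four different groups, so it is a stereocentre, and the drawing gives one hand of it.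

At the transition state, where the ketone's carbonyl group is s-cis to the C6-C9 double bond, the reacting atoms form a ring of five atoms. How high is the barrier of this step?

No structure was relaxed in a solvent: each number there rests on single points at the gas-phase geometries and is set against the gas phase; energies are electronic, at B3LYP-D3(BJ)/def2-SVP, the barrier counted from the complex of the two partners; 0.5 kcal/mol or less counts as about the same. The calculation arrives at a barrier of 11.4 kcal/mol in the gas phase. For acetonitrile, the conductor-like model lowers the barrier by 0.5 kcal/mol; SMD lowers it by 0.9 kcal/mol: the first counts as about the same as in the gas phase. For toluene, the conductor-like model lowers the barrier by 0.2 kcal/mol; SMD lowers it by 0.5 kcal/mol: both count as about the same as in the gas phase. Acetonitrile and toluene leave the barrier about where the other does, 0.3 kcal/mol apart, both in the conductor-like model. By charge is meant the IAO charge. The labelled atoms, as drawn, are C3, N1 and O5 of the three-atom unit and C6 and C9 of the alkene, and the bonds that change at them are C3-C6, O5-C9, C3-N1, C6-C9 and N1-O5, the last of which is drawn single on both sides and changes only in its computed bond order. The labelled atoms bear 0.18 e less charge, whatever its sign, at the transition state than at the reactant end of the path. In every 100 steps computed alike whose labelled atoms bear over 0.10 e less charge, signs aside, at the transition state, acetonitrile in the conductor-like model lowers the barrier in 31, raises it in 33 and leaves it about the same in 36: this step belongs to the 36 with about the same barrier; in SMD acetonitrile lowers this step's barrier.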